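A chemist looking at this step starts where the forecaster started. It had the structures, the bonds that change, the level and the medium, and it had no number from the calculation. It could not see how high the barrier stands, or how long any changing bond is at the transition state.

The reaction as drawn is `CC(C)C[C@@H](C(=O)O)[N@H+:6](CCC1OCC(C)(C)CO1)[C@@:1](Oc1ccccc1)(OC(C)(C)C)[O-:10].c1cc[nH:2][c:5](=[O:11])c1>>CC(C)C[C@@H](C(=O)O)[N:6](CCC1OCC(C)(C)CO1)[C@@:1](Oc1ccccc1)(OC(C)(C)C)[OH:10].c1cc[n:2][c:5]([OH:11])c1`

Two partners stand on the left. In the substrate, the carbon C1 carries four groups: the oxygen O10 with a negative charge, a phenoxy group, a tert-butoxy group and the nitrogen N6. N6 bears a positive charge and the hydrogen H6. It also bears a chain that ends in a six-membered ring with two oxygens, and a carbon with a carboxylic acid group and an isobutyl group. In the pyridone, N2 carries H2 and sits next to C5, which carries the carbonyl oxygen O11. On the right, O10 carries the former H2 and O11 carries the former H6, while N6 and N2 have lost their hydrogens. Two bonds form, O10-H2 and H6-O11. Two bonds break, N6-H6 and N2-H2.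

The drawing shows a proton relay by way of 2-pyridone that turns a zwitterionic tetrahedral adduct into the neutral one.

The forecaster pictured the two charged centres one carbon apart, and it reasoned that the charge pair should be very costly in the gas phase. It expected the reactants to lie high in energy for that reason. The forecaster reasoned that neutralising the pair should release a great deal of energy, even after paying for the tautomer change of the pyridone. It expected few heavy atoms to move, because the two partners should be lined up in a cycle. The forecaster argued that the loss of zero-point energy in the two stretching modes should offset much of the electronic barrier. It assumed that the entropy should change only slightly between two tight structures. The forecaster concluded that all of these points should keep the barrier down.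

The forecaster then turned to the hydrogens. It reasoned that the alkoxide should be the strongest base present, and it thought that the ring hydrogen should be fairly acidic. It expected H2 to sit largely on O10 in the transition structure. The forecaster reasoned that the developing pyridonate character should then pull H6 from N6. It expected H6 to be in flight at that point, with the bond from H6 to O11 clearly the longer one.

Now the calculation. Behind both energies and geometries stands a neural network potential, OrbMol v2. Gas-phase free energy (298 K, 1 atm, low modes treated after Grimme) is meant, measured from the path's first minimum; at the start of the path the molecules form one complex.

How high is the step? The calculation yields a 6.8 kcal/mol barrier. The blind guess of 2.0 kcal/mol for the barrier ended up 4.8 kcal/mol too low. The step also carries a reaction energy of 2.5 kcal/mol between the two end minima, the products lying together as one complex. At this level the step runs uphill between those minima, so the guess that it would release a great deal of energy did not hold. Just one starting conformer and arrangement of the partners was followed.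

Next come the bonds, beginning with the two that break. Two bonds to nitrogen hold the hydrogens on the left: N6-H6 measuring 1.04 Å at the start of the path and N2-H2 measuring 1.04 Å at the reactant end. The saddle point is the next picture. N6-H6 at the transition state, 1.14 Å, is shorter than N2-H2, 1.50 Å. GFN2-xTB yielded the Wiberg bond orders. On that scale the two bonds to hydrogen stand as N6-H6 with a bond order of 0.63 at the saddle point and N2-H2 with a bond order of 0.22. Among the heavy atoms, the same structure has C1-O10 with a bond order of 1.10, N6-C1 with a bond order of 0.82 and O11-C5 with a bond order of 1.35.

The two new bonds to oxygen remain. For scale, the right-hand side has an O10-H2 length of 1.00 Å at the product end and H6-O11 measuring 1.00 Å at the path's product end. The proton H2 sits on oxygen with O10-H2 measuring 1.07 Å in the transition state. The guess of 1.08 Å for O10-H2 ended up 0.01 Å too long. Its bond order adds O10-H2 with a bond order of 0.63. The remaining bond is the one that takes up H6. The calculation shows H6-O11 with a bond order of 0.26 and H6-O11 measuring 1.41 Å at the transition state. The guess of 1.30 Å for H6-O11 lay 0.11 Å too short. The potential was built to copy ωB97M-V/def2-TZVPD. The energy of the saddle point was lowered by three tenths of a kcal/mol, to match DFT on like steps.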